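In `C[C:2]([CH:1]=[CH2:9])=[CH2:8]` a methyl group sits on C2, right next to the methylene end C8, while the other methylene end, C9, has C1 beside it, and C1 carries a hydrogen. In `C[C:4](C(=O)C(F)(F)F)=[CH2:7]` the carbon C4 carries a methyl group and a trifluoroacetyl group, and its neighbour C7 is a plain methylene end. The product drawn is `C[C:2]1=[CH:1][CH2:9][C@:4](C)(C(=O)C(F)(F)F)[CH2:7][CH2:8]1`, a six-membered carbon ring in which C4 keeps both of its groups and C2 keeps its methyl group.

To get there, C9-C4 forms and C8-C7 forms, so two new bonds join the molecules. C1-C2 rises to a double bond, while C9-C1, C2-C8 and C4-C7 each drop to a single bond. As drawn, from left to right, this step is a Diels-Alder reaction. At the transition state the reacting atoms form a ring of six atoms; it is endo, with the trifluoroacetyl group as reference group, and s-cis.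

How high is the climb to that saddle point? And when a chemist quotes one number for it, which number is meant, given that one saddle point can be counted in several kinds of energy, at several levels and in different media?

Unless something else is named, barriers are counted from the separated molecules and given in electronic energy, in the gas phase, at ωB97M-V/def2-TZVP//B3LYP-D3(BJ)/def2-SVP. The calculation finds a 14.7 kcal/mol barrier at ωB97M-V/def2-TZVP//B3LYP-D3(BJ)/def2-SVP in the gas phase, in electronic energy, above the separated molecules.

That figure is the bare electronic energy, the starting point for a walk through the other kinds. With zero-point energy in place, the step has a 16.2 kcal/mol barrier at ωB97M-V/def2-TZVP//B3LYP-D3(BJ)/def2-SVP in the gas phase, in electronic energy with zero-point energy, above the separated molecules. Enthalpy comes next, with a 15.6 kcal/mol barrier at ωB97M-V/def2-TZVP//B3LYP-D3(BJ)/def2-SVP in the gas phase, in enthalpy, above the separated molecules. Then free energy enters, with a 29.6 kcal/mol barrier at ωB97M-V/def2-TZVP//B3LYP-D3(BJ)/def2-SVP in the gas phase, in free energy (harmonic, 1 atm), above the separated molecules. Changing the treatment of the low modes gives a 30.0 kcal/mol barrier at ωB97M-V/def2-TZVP//B3LYP-D3(BJ)/def2-SVP in the gas phase, in free energy (low modes after Grimme, 1 atm), above the separated molecules.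

The standard state is the reference concentration at which every dissolved molecule is counted when its free energy is worked out. With the other standard state, the step has a 27.7 kcal/mol barrier at ωB97M-V/def2-TZVP//B3LYP-D3(BJ)/def2-SVP in the gas phase, in free energy (harmonic, 1 M), above the separated molecules. Changing the low modes on top of that gives a 28.1 kcal/mol barrier at ωB97M-V/def2-TZVP//B3LYP-D3(BJ)/def2-SVP in the gas phase, in free energy (low modes after Grimme, 1 M), above the separated molecules.

Now keep the structures and change the method. Level after level on the same structures (the saddle point and the minima on both sides, from B3LYP-D3(BJ)/def2-SVP), the barrier in electronic energy above the separated molecules in the gas phase reads 6.4 kcal/mol at B3LYP-D3(BJ)/def2-SVP, 6.2 kcal/mol at B3LYP-D3(BJ)/6-31G(d), 9.9 kcal/mol at M06-2X/6-31G(d), 9.1 kcal/mol at PBE0-D3(BJ)/def2-TZVP and 14.7 kcal/mol at ωB97M-V/def2-TZVP. Take the levels one at a time against the level of the geometries. From B3LYP-D3(BJ)/def2-SVP to B3LYP-D3(BJ)/6-31G(d)//B3LYP-D3(BJ)/def2-SVP the barrier, counted from the separated molecules, moves by 0.2 kcal/mol: the two values count as about the same; both barriers are in electronic energy in the gas phase. For the second comparison, from B3LYP-D3(BJ)/def2-SVP to M06-2X/6-31G(d)//B3LYP-D3(BJ)/def2-SVP the barrier, counted from the separated molecules, rises by 3.5 kcal/mol; both barriers are in electronic energy in the gas phase. For the third, from B3LYP-D3(BJ)/def2-SVP to PBE0-D3(BJ)/def2-TZVP//B3LYP-D3(BJ)/def2-SVP the barrier, counted from the separated molecules, rises by 2.7 kcal/mol; both barriers are in electronic energy in the gas phase.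

Last come the continuum solvent models. For the first solvent, the barrier, counted from the separated molecules, moves by 0.3 kcal/mol on the way from the gas phase into a conductor-like polarizable continuum model of acetonitrile, at B3LYP-D3(BJ)/def2-SVP, in electronic energy: the two values count as about the same, and the barrier, counted from the separated molecules, moves by 0.5 kcal/mol on the way from the gas phase into the SMD (solvation model based on density) continuum model of acetonitrile, at B3LYP-D3(BJ)/def2-SVP, in electronic energy: the two values count as about the same. For the second solvent, the barrier, counted from the separated molecules, moves by 0.1 kcal/mol on the way from the gas phase into a conductor-like polarizable continuum model of toluene, at B3LYP-D3(BJ)/def2-SVP, in electronic energy: the two values count as about the same, and the barrier, counted from the separated molecules, moves by 0.1 kcal/mol on the way from the gas phase into the SMD (solvation model based on density) continuum model of toluene, at B3LYP-D3(BJ)/def2-SVP, in electronic energy: the two values count as about the same.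

Where does the step lead? The step shows a reaction energy of -35.0 kcal/mol at B3LYP-D3(BJ)/def2-SVP in the gas phase, in electronic energy, between the minima at the two ends of the path. It also shows a reaction energy of -38.3 kcal/mol at ωB97M-V/def2-TZVP//B3LYP-D3(BJ)/def2-SVP in the gas phase, in electronic energy, between the minima at the two ends of the path.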